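`Br[C:4]([CH:8]=[C:5]=[O:2])=[O:10].C[C:7]#[CH:1]`

The first thought on seeing the structures goes to C5, the central carbon of the ketene unit, in the step as drawn: `Br[C:4]([CH:8]=[C:5]=[O:2])=[O:10].C[C:7]#[CH:1]>>C[c:7]1[c:5](=[O:2])[cH:8][c:4](Br)[o:10][cH:1]1`. As drawn, from left to right, this step is a [4+2] cycloaddition of an alpha-oxoketene with an alkyne to a 4H-pyran-4-one. Partner A is `[O:2]=[C:5]=[CH:8][C:4](=[O:10])Br`, which bears O2, C4, C5, C8 and O10, and partner B is `[CH:1]#[C:7]C`, which bears C1 and C7.

The drawing shows C4 carrying the bromine and a double bond to O10, while C8 joins C4 to C5. C5 also carries O2. In partner B, C7 bears the methyl group and C1 is the terminal alkyne carbon. The new bonds are C5-C7 and O10-C1. The product as drawn holds a six-membered ring. Its chain runs from O10 through C4 and C8 to C5, and C7 and C1 close it back to O10. C4 keeps its bromine, C7 keeps its methyl group, and O2 stays on C5 as a carbonyl oxygen outside the ring.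

The forecaster reasoned that C5 would be strongly electrophilic. The forecaster pictured an empty-looking orbital at C5, perpendicular to the ketene pi system. It thought that the methyl group would enrich the triple bond and help C7 approach C5, but it was probably mistaken about C7, as the methyl group makes the terminal carbon C1 the more nucleophilic end. The forecaster pictured C1 as then captured by O10. The forecaster argued that the bromine on C4 would draw electron density from the oxygen end and leave O10 less nucleophilic. From this one should expect a markedly uneven transition state. The forecaster expected C5-C7 to be the well-developed bond at the saddle point and O10-C1 to stay long. The forecaster reasoned that the in-plane ketene orbital would feed the new carbon-carbon bond and spare the step much of the penalty of a normal pericyclic process. It thought that this would keep the barrier down. The forecaster assumed that an unactivated alkyne like partner B would still have to pay for the climb. The forecaster concluded that with one bond partly formed and the other only beginning the transition state would be central.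

Now to the structures that the calculation optimised. The saddle point shows C5-C7 measuring 2.05 Å at the transition state. The forecast of 2.10 Å for C5-C7 came out 0.05 Å too long, which counts as a hit. At the oxygen end, the optimised structure has O10-C1 measuring 2.24 Å. The forecast of 2.40 Å for O10-C1 came out 0.16 Å too long. The path then runs on to C5-C7 measuring 1.48 Å at the product end of the path and O10-C1 measuring 1.36 Å.

The bond orders are of Wiberg's kind, in the IAO basis, at B3LYP-D3(BJ)/def2-SVP. By that measure the saddle point carries a bond order of 0.37 for C5-C7 at the transition state and a bond order of 0.16 for O10-C1. Among the bonds already present stand a bond order of 2.44 for C1-C7, a bond order of 1.92 for O2-C5 and a bond order of 1.27 for C4-C8. Expressed as progress, C5-C7 stands at 35% of its change in bond order, and O10-C1 stands at 15% of its change in bond order. On average the two forming bonds stand at 25% of their change in bond order. The blind forecast that the transition state would be central does not hold: this is an early transition state. Along the path the bonds change in one stage.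

The energies come next. Energies are given in electronic energy at PBE0-D3(BJ)/def2-SVP//B3LYP-D3(BJ)/def2-SVP in the gas phase, unless something else is named, and a barrier is counted from the complex of the two partners. The frontier orbitals of the two partners include the LUMO of partner A at -2.5 eV at B3LYP-D3(BJ)/def2-SVP and the HOMO of partner B at -7.3 eV at B3LYP-D3(BJ)/def2-SVP. The gap from the HOMO of partner A to the LUMO of partner B at B3LYP-D3(BJ)/def2-SVP, 9.2 eV, is larger than the gap from the HOMO of partner B to the LUMO of partner A at B3LYP-D3(BJ)/def2-SVP, 4.8 eV. Bending each partner into its saddle-point shape has a price. The electronic distortion energy of partner A at B3LYP-D3(BJ)/def2-SVP in the gas phase, 21.9 kcal/mol, is larger than that of partner B, 13.6 kcal/mol. Against this stands an electronic interaction energy of -17.6 kcal/mol between the two distorted partners at the transition state at B3LYP-D3(BJ)/def2-SVP in the gas phase. The whole step carries a reaction energy in electronic energy between the minima at the two ends of the path at PBE0-D3(BJ)/def2-SVP//B3LYP-D3(BJ)/def2-SVP in the gas phase that comes to -54.7 kcal/mol. The last question is the height of the barrier itself. With the saddle point and the minima on both sides kept as optimised at B3LYP-D3(BJ)/def2-SVP, the barrier in electronic energy above the complex of the two partners in the gas phase comes to 21.5 kcal/mol at B3LYP-D3(BJ)/def2-SVP, 23.9 kcal/mol at B3LYP-D3(BJ)/def2-TZVP, 25.6 kcal/mol at M06-2X/6-31G(d), 28.9 kcal/mol at M06-2X/def2-TZVP and 20.8 kcal/mol at PBE0-D3(BJ)/def2-SVP. The blind forecast of 18.0 kcal/mol for the barrier in electronic energy above the complex of the two partners at PBE0-D3(BJ)/def2-SVP//B3LYP-D3(BJ)/def2-SVP in the gas phase came out 2.8 kcal/mol too low. With the geometries unchanged, a better level, ωB97M-V/def2-TZVP, gives this step a barrier of 28.5 kcal/mol and a reaction energy of -43.2 kcal/mol.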